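`C[S@:6](=[O:7])[C:2](C)(Cc1c(F)c(F)c(F)c(F)c1F)[CH3:5]>>C[S:6][OH:7].C[C:2](Cc1c(F)c(F)c(F)c(F)c1F)=[CH2:5]`

`C[S@:6](=[O:7])[C:2](C)(CC1OCCO1)[CH3:5]>>C[S:6][OH:7].C[C:2](CC1OCCO1)=[CH2:5]`

As drawn, from left to right, either reaction is a sulfoxide syn elimination.

Same in the pentafluorophenyl member and the 1,3-dioxolan-2-yl member: a methyl sulfoxide, with S6 carrying a methyl group and O7, and S6 bonded to the quaternary carbon C2. C2 has three carbon substituents besides S6: the methyl carbon C5, a second methyl group, and a methylene. C5 holds H5, the hydrogen that gets transferred.

Bond changes, the same for both: H5-O7 forms, H5-C5 breaks, C2-S6 breaks. C5-C2 rises to a double bond, and S6-O7 drops to a single bond.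

The one change is the group on that methylene. In the pentafluorophenyl member it is a six-membered carbon ring with fluorine on five ring carbons, bonded to the methylene through the sixth. In the 1,3-dioxolan-2-yl member it is a saturated five-membered ring of two oxygens and three carbons, bonded through the carbon between the two oxygens. Either way the group stands further off: the methylene separates it from C2, and none of its atoms is a reacting atom.

Products: S6 ends up with its methyl group and O7, and O7 now carries the former H5, giving methanesulfenic acid in both reactions. The other product is an alkene with a terminal methylene at C5, while C2 keeps the second methyl group and the methylene bearing the group.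

The two barriers have the same kind of zero: the reactant at its lowest located minimum; each structure is the one optimised at B3LYP-D3(BJ)/def2-SVP, whatever the level of its energy; the barriers are given in electronic energy, in the gas phase; a gap is called only where it is larger than 1.0 kcal/mol.

The pentafluorophenyl member comes to a barrier of 21.6 kcal/mol at B3LYP/def2-SVP, the 1,3-dioxolan-2-yl member to one of 21.2 kcal/mol: 0.4 kcal/mol apart, and so too close to call.

For the pentafluorophenyl member the barrier at B3LYP-D3(BJ)/def2-SVP is 23.1 kcal/mol, for the 1,3-dioxolan-2-yl member it is 24.4 kcal/mol, a gap of 1.3 kcal/mol with the pentafluorophenyl member as the lower.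

The pentafluorophenyl member's barrier moves by +1.5 kcal/mol from B3LYP/def2-SVP to B3LYP-D3(BJ)/def2-SVP, the 1,3-dioxolan-2-yl member's by +3.2 kcal/mol; the gap, the 1,3-dioxolan-2-yl member's barrier less the pentafluorophenyl member's, goes from -0.4 kcal/mol to +1.3 kcal/mol: a move of 1.7 kcal/mol.

Over 71 counted pairs, made of 85 reactions of this class, 1.0 kcal/mol is the median size of a barrier's move and 0.5 kcal/mol that of a gap's; eight of ten gaps move by 1.0 kcal/mol or less; of the 40 pairs whose gap is called at B3LYP/def2-SVP, the order at B3LYP-D3(BJ)/def2-SVP is the same in 33, the reverse in none and too close to call in 7; this pair is among those counted.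

Turning to a further pair of the class, the estimate of the gap at B3LYP-D3(BJ)/def2-SVP is the gap at B3LYP/def2-SVP, to within 1.0 kcal/mol in eight cases of ten; a barrier by itself moves by 1.0 kcal/mol in the median, at least twice as far as a gap (0.5 kcal/mol); how true either level is lies outside these numbers.

This pair's gap moves by 1.7 kcal/mol, beyond the allowance of 1.0 kcal/mol; too close to call at B3LYP/def2-SVP, the pair's order is called at B3LYP-D3(BJ)/def2-SVP: the pentafluorophenyl member has the lower barrier.

How often such an estimate holds was counted on some computed cases of the class; for further cases it may hold less often.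

With the geometries unchanged, a better level, ωB97M-V/def2-TZVP, gives barriers of 35.4 kcal/mol for the pentafluorophenyl member and 34.6 kcal/mol for the 1,3-dioxolan-2-yl member. By those values the two barriers are too close to rank.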